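Two bonds are at stake in `c1(c(N)n(c(=S)[n:9]c1)-c1ccccc1)Cc1c(Cl)cccc1.[CH2:1]([Br:7])C=C>>c1(Cc2c(Cl)cccc2)c(n(-c2ccccc2)c(=S)[n+:9](c1)[CH2:1]C=C)N.[Br-:7]`: N9-C1 forms and C1-Br7 breaks. As drawn, the step is an SN2 attack on an alkyl halide by a pyridine-type ring nitrogen. What has to be known about the reacting atoms? N9 is a member of a six-membered ring, bonded to a ring carbon bearing hydrogen and to the ring carbon that carries the sulfur. C1 is a methylene carbon, bonded to bromine and to the vinyl group. In the product N9 carries a formal positive charge, and bromine stands alone as bromide.

The drawings leave the saddle point open. How close are N9 and C1 there, and how stretched is C1-Br7? To judge a stretch, a reference is needed: the computation finds C1-Br7 of length 1.96 Å at the start of the path. The saddle point shows lengths of 1.90 Å for N9-C1 and 2.65 Å for C1-Br7 in the transition state. The new bond has its own reference, N9-C1 at 1.49 Å at the path's product end.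

How much bonding do those distances amount to? One definition is needed: GFN2-xTB provided both the charges and the Wiberg bond orders. The two bonds appear as N9-C1 with a bond order of 0.43 at the saddle and C1-Br7 with a bond order of 0.37. And which partner supplies electrons? The substrate has given up charge at the transition state, and the allyl bromide has taken up charge at the saddle point.

One question remains: how high is this step? Before a height can mean anything, the convention must be stated: barriers start from the complex of both partners, in gas-phase electronic energy, where nothing else is named. The neural network potential OrbMol v2 provided both energies and geometries. For this step the calculation arrives at a barrier that comes to 28.6 kcal/mol. The barrier comes from one initial conformer. The potential imitates ωB97M-V/def2-TZVPD.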